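Two bonds have to be made in `C[C:6](C)=[S+:2][O-:4].COC[C:5](C(=O)OC)=[CH2:9]>>COC[C@@:5]1(C(=O)OC)[O:4][S:2][C:6](C)(C)[CH2:9]1`: C6-C9 forms, and O4-C5 forms. On the left, C6 carries two methyl groups and is doubly bonded to S2, which bears the positive formal charge, while O4 on S2 bears the negative one. In the partner, C5 carries the methoxycarbonyl group and the methoxymethyl group and is doubly bonded to the methylene end C9. On the right, both formal charges are gone. C6-S2 drops to a single bond, and C9-C5 drops to a single bond. The product holds a ring of five atoms: C5, O4, S2, C6 and C9. As drawn, from left to right, this step is a 1,3-dipolar cycloaddition of a sulfine (a thiocarbonyl oxide) to an alkene.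

The saddle point and the minima on both sides were optimised at B3LYP-D3(BJ)/def2-SVP. At that saddle point the reacting atoms form a ring of five atoms, in an endo arrangement with the methoxycarbonyl group as the reference group, and the carbonyl group on C5 is s-cis. The two remaining levels are single points on these same geometries. How high is the barrier at the level of the geometry? What does each single point give for this saddle point, and how large is the shift? Which reaction energy belongs to each level?

Unless something else is named, an energy here is an electronic energy at B3LYP-D3(BJ)/def2-SVP in the gas phase, and a barrier is counted from the separated molecules. For the level of the geometry, the climb to the saddle point comes out as a 5.1 kcal/mol barrier in electronic energy above the separated molecules at B3LYP-D3(BJ)/def2-SVP in the gas phase. The step as a whole comes to a -37.5 kcal/mol reaction energy in electronic energy between the separate, relaxed molecules of the two sides at B3LYP-D3(BJ)/def2-SVP in the gas phase.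

The first single point is at M06-2X/def2-TZVP. For the climb to the same saddle point, the calculation finds a 17.1 kcal/mol barrier in electronic energy above the separated molecules at M06-2X/def2-TZVP//B3LYP-D3(BJ)/def2-SVP in the gas phase. Set against B3LYP-D3(BJ)/def2-SVP, M06-2X/def2-TZVP//B3LYP-D3(BJ)/def2-SVP raises the barrier, counted from the separated molecules, by 12.0 kcal/mol, both in electronic energy in the gas phase. The step as a whole here comes to a -29.9 kcal/mol reaction energy in electronic energy between the separate, relaxed molecules of the two sides at M06-2X/def2-TZVP//B3LYP-D3(BJ)/def2-SVP in the gas phase.

The second single point is at ωB97M-V/def2-TZVP. The saddle point now carries a 16.8 kcal/mol barrier in electronic energy above the separated molecules at ωB97M-V/def2-TZVP//B3LYP-D3(BJ)/def2-SVP in the gas phase. Set against B3LYP-D3(BJ)/def2-SVP, ωB97M-V/def2-TZVP//B3LYP-D3(BJ)/def2-SVP raises the barrier, counted from the separated molecules, by 11.7 kcal/mol, both in electronic energy in the gas phase. For the step as a whole, this single point yields a -30.9 kcal/mol reaction energy in electronic energy between the separate, relaxed molecules of the two sides at ωB97M-V/def2-TZVP//B3LYP-D3(BJ)/def2-SVP in the gas phase.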